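Let us begin with what is drawn on the board: `Nc1c2c(ncn1)n(cn2)[C@H]1O[C@@H]([C@H]([C@H]1O)O)C[C:6]#[CH:1].c1c(ccc(c1)[N:3]=[N+:5]=[N-:2])OC>>c1cc(ccc1-[n:3]1[c:6]([cH:1][n:2][n:5]1)C[C@@H]1[C@H]([C@@H](O)[C@@H](n2cnc3c2ncnc3N)O1)O)OC`. On the left stands the substrate, with a terminal alkyne. C1 bears a hydrogen, and C6 is joined to a methylene group on the sugar ring. Beside it stands the anisyl azide. N3 bears the methoxyphenyl ring, N5 is the central nitrogen and N2 is the terminal one. On the right we see a new five-membered ring with three nitrogens and two carbons. Comparing the two sides, C1-N2 forms and C6-N3 forms. In the product the anisyl group sits on N3 and the methylene group sits on C6. The reaction is a cycloaddition of an azide to a terminal alkyne that gives the 1,5-triazole.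

Before any number, we take up a blind forecast. The forecaster was shown the structures, the bonds that change, the method and the questions, but no number. The forecaster judged that the alkyne would bring no activating group to the step, and that the alkyl chain at C6 would donate only weakly. The forecaster reasoned that the main cost would be bending both partners out of linearity. It expected the methoxyphenyl group to do little to ease that cost. It also expected a small penalty from this orientation, which should bring the aryl ring close to the substituted alkyne carbon. The forecaster thought that some contacts between the partners through the adenine, the ribose hydroxyl groups and the anisyl ring should be lost as the partners align, and it expected this to add a little to the barrier.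

The forecaster pictured both forming bonds at distances typical of azide additions to alkynes. It reasoned that the substituents on N3 and C6 would resist close approach. It thought that the unhindered terminal carbon should reach N2 more easily. The forecaster concluded that C1-N2 should be slightly shorter than C6-N3.

Now we turn to the calculation. The neural network potential OrbMol v2 yielded both geometries and energies. The potential was built to copy ωB97M-V with def2-TZVPD. A small network taught on related steps at the potential's target DFT level corrected geometries and energies alike. Values are gas-phase electronic energy, counted from the complex of both partners. The calculation gives a barrier that comes to 26.2 kcal/mol. The blind guess of 25.0 kcal/mol for the barrier turned out 1.2 kcal/mol too low. The drawn equation as a whole carries a -63.6 kcal/mol reaction energy, from the first minimum to the last. Only one starting conformer and arrangement of the partners was followed.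

Next we look at bonds and charges. GFN2-xTB yielded both the charges and the Wiberg bond orders. The saddle point shows C1-N2 with a bond order of 0.32 in the transition state and C6-N3 with a bond order of 0.23. In the alkyne unit we read C1-C6 with a bond order of 2.56. Along the azide chain we read N3-N5 with a bond order of 1.44 and N5-N2 with a bond order of 2.04. Between the partners, the substrate has given up electron density at the saddle point, and the anisyl azide has taken up electron density at the saddle point.

Now the distances, beginning on the right of the board. The product has a C1-N2 separation of 1.36 Å at the path's end and C6-N3 measuring 1.36 Å in the path's last minimum. Turning to the saddle point, we find a C1-N2 length of 2.06 Å at the transition state. The forecast of 2.10 Å for C1-N2 proved 0.04 Å too long. The other forming bond has a C6-N3 separation of 2.19 Å at the transition state. The guess of 2.18 Å for C6-N3 turned out 0.01 Å too short.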